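`CC[S@@:1]([CH2:6][CH3:4])=[N:7]C(=O)C(C)C`

To make, H4-N7; to break, H4-C4 and C6-S1: those are the labelled bonds in `CC[S@@:1]([CH2:6][CH3:4])=[N:7]C(=O)C(C)C>>[CH2:4]=[CH2:6].CC[S:1][NH:7]C(=O)C(C)C`. As drawn, from left to right, this step is a syn elimination of a sulfilimine over five centres, the nitrogen taking the beta hydrogen, giving an alkene and a sulfenamide. The starting material `CC[S:1]([CH2:6][CH3:4])=[N:7]C(=O)C(C)C` has three groups around S1: two ethyl groups and N7, drawn with a sulfur-nitrogen double bond, and the stereo mark on S1 in the drawings above comes only from the atom labels. One of the ethyl groups is the reacting one: its methylene carbon C6 is bonded to S1, and its methyl carbon C4 carries H4. N7 has no hydrogen in the starting material; its other substituent is an acyl group, a carbonyl carbon bearing an isopropyl group. C4-C6 rises to a double bond, and the two carbons leave as ethene, `[CH2:4]=[CH2:6]`. The other product, `CC[S:1][NH:7]C(=O)C(C)C`, has S1 with two single bonds, one to the remaining ethyl group and one to N7, and N7 now carries the former H4 beside the acyl group. The structures are the gas-phase ones throughout, and a solvent model is laid on them in single-point calculations; one level serves throughout, B3LYP-D3(BJ)/def2-SVP, and the energies are electronic; a barrier is counted from the reactant at its lowest located minimum. The barrier of this step is 24.9 kcal/mol in the gas phase, 28.4 kcal/mol in a conductor-like polarizable continuum model of acetonitrile, and the shift is +3.5 kcal/mol. With 75 steps of this class counted, the median of the shifts is +3.2 kcal/mol, and +1.2 kcal/mol to +4.6 kcal/mol is the span of eight in ten; this step is one of the counted; it lies within that span. For a further step that belongs to this class, the barrier in the gas phase plus 3.2 kcal/mol serves as the estimate of the one in the conductor-like model of acetonitrile; that estimate has a margin of 2.0 kcal/mol, the span's greatest distance from the median; the margin tells how well the one medium's barrier can stand in for the other's, nothing on the continuum model's accuracy; with 2.0 kcal/mol of margin on 3.2 kcal/mol, eight cases of ten share the sign of the shift, while its size runs from +1.2 kcal/mol to +4.6 kcal/mol. Worked through for this step, 24.9 kcal/mol plus 3.2 kcal/mol equals 28.1 kcal/mol, and the calculation in the conductor-like model of acetonitrile has 28.4 kcal/mol, so that 0.3 kcal/mol lies between the two, inside the margin; with nothing added the gap would be 3.5 kcal/mol. On the same geometries the more reliable ωB97M-V/def2-TZVP gives this step a gas-phase barrier of 35.9 kcal/mol.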